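Student: How close can somebody come to this transition state from the drawn structures alone, and where does such a forecast land against the calculation?

Let us begin with what the forecaster had in front of it. It saw the two molecules, the product, the list of bonds that change, the exo arrangement with the ester carbonyl group s-cis to the reacting double bond beside it, and the level and medium at which an answer was wanted. It saw no energy, no length and no bond order from the calculation. The whole reaction is `Cl[c:9]1o[cH:8][cH:6][cH:4]1.COC(=O)[CH:5]=[CH2:3]>>COC(=O)[C@H:5]1[C@@:9]2(Cl)O[C@H:8]([CH:6]=[CH:4]2)[CH2:3]1`. To fix names, partner A is `Cl[c:9]1[cH:4][cH:6][cH:8]o1`, which bears C4, C6, C8 and C9, and partner B is `[CH2:3]=[CH:5]C(=O)OC`, which bears C3 and C5. Read off the drawing, C9 carries the chlorine, C8 is the other ring carbon next to the oxygen, C5 carries the ester group and C3 is the methylene end. The new bonds are C9-C5 and C8-C3, and the ring oxygen ends as the bridge of a bicyclic ether. The reacting atoms form a ring of six atoms.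

Now the reasoning. The forecaster reasoned that the methylene end of the alkene would be the carbon attacked more readily, and that the unsubstituted ring terminus should reach it freely. The bond between those two carbons was expected to be the tighter of the pair at the saddle point. The other bond joins two substituted carbons, and the forecaster thought that chlorine and ester group would keep them apart. It reasoned further that chlorine and the ring oxygen could support positive character on the chlorine-bearing carbon, so that this bond should stay the more stretched one. For the barrier, the forecaster argued that the five-membered ring would give up its cyclic stabilisation reluctantly, and that chlorine should make it a somewhat poorer partner. The forecaster judged that the exo arrangement would carry no penalty of its own. With bonding only partly developed, the transition state was guessed to be central.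

Then comes the calculation, starting with the geometry. The optimised saddle point has C8-C3 at 1.96 Å at the transition state. Concerning this contact, the forecast of 2.12 Å for C8-C3 was 0.16 Å too long. The second contact appears with C9-C5 at 2.37 Å. The forecast of 2.58 Å for C9-C5 was 0.21 Å too long. For reference, the finished bicycle has C9-C5 at 1.59 Å at the product end of the path and C8-C3 at 1.56 Å.

Lengths alone do not tell how much bonding there is. A word on definitions is needed here: the charges are IAO charges and the bond orders are of Wiberg's kind, in the IAO basis, at B3LYP-D3(BJ)/def2-SVP. By that measure, C8-C3 has made 55% of its change in bond order at the transition state, while C9-C5 has made 32% of its change in bond order. Across the pair, the two forming bonds have made 43% of their change in bond order on average. On the look of the saddle point, the blind forecast that the transition state would be central holds: the transition state is central.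

What does it cost to get there? The convention comes before the numbers: energies are given in electronic energy at ωB97M-V/def2-TZVP//B3LYP-D3(BJ)/def2-SVP in the gas phase, unless something else is named, and a barrier is counted from the separated molecules. Splitting the climb into parts for the two molecules, the 20.9 kcal/mol of electronic energy to distort partner A, the 12.0 kcal/mol of electronic energy to distort partner B and the electronic interaction energy of -18.8 kcal/mol between them add up to the barrier of 14.1 kcal/mol in electronic energy above the separated molecules at B3LYP-D3(BJ)/def2-SVP in the gas phase. That figure belongs to the level of the geometry optimisation. With the other functionals and basis sets, on the geometries optimised at B3LYP-D3(BJ)/def2-SVP, the saddle point's and those of the minima on both sides, the barrier in electronic energy above the separated molecules in the gas phase comes to 14.1 kcal/mol at B3LYP-D3(BJ)/def2-SVP, 18.3 kcal/mol at B3LYP-D3(BJ)/def2-TZVP, 15.2 kcal/mol at M06-2X/6-31G(d), 18.6 kcal/mol at M06-2X/def2-TZVP and 18.6 kcal/mol at ωB97M-V/def2-TZVP. The product side lies at a -16.0 kcal/mol reaction energy in electronic energy between the separate, relaxed molecules of the two sides at ωB97M-V/def2-TZVP//B3LYP-D3(BJ)/def2-SVP in the gas phase. The height that was asked for is an 18.6 kcal/mol barrier in electronic energy above the separated molecules at ωB97M-V/def2-TZVP//B3LYP-D3(BJ)/def2-SVP in the gas phase. As to that height, the blind forecast of 19.0 kcal/mol for the barrier in electronic energy above the separated molecules at ωB97M-V/def2-TZVP//B3LYP-D3(BJ)/def2-SVP in the gas phase was 0.4 kcal/mol too high, which counts as a hit.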